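The bonds to be made and broken can be read straight off the labelled reaction: `CC(C)O[C:9](=[O:4])[CH:3]=[C:2]=[O:10].C[C:7]#[CH:8]>>CC(C)O[c:9]1[o:4][c:7](C)[cH:8][c:2](=[O:10])[cH:3]1`. The step drawn here, read from left to right, is a [4+2] cycloaddition of an alpha-oxoketene with an alkyne to a 4H-pyran-4-one. Two bonds have to be made, O4-C7 and C2-C8, and the drawing shows none that breaks outright. The other changes are changes of bond order between atoms that stay joined.

The ketene partner is `CC(C)O[C:9](=[O:4])[CH:3]=[C:2]=[O:10]`. Its backbone runs O4, C9, C3, C2, O10. C9 is the carbon of the ester group: it is double-bonded to O4, and it carries the isopropoxy group through a single bond to oxygen. C3 bears one hydrogen and stands between C9 and C2. C2 is the ketene carbon, double-bonded both to C3 and to O10, and it bears no hydrogen. The stretch from O4 to C2 supplies four ring atoms, and O10 stays outside the ring.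

The alkyne partner is propyne, `[CH:8]#[C:7]C`. C7 carries the methyl group, C8 carries a hydrogen, and a triple bond joins the two. The pairing in the drawing is specific: O4 is joined to the methyl-bearing carbon C7, and C2 to the hydrogen-bearing carbon C8.

Inside the ketene partner the bonds rearrange. O4-C9 drops to a single bond, C9-C3 rises to a double bond, and C3-C2 drops to a single bond. In the alkyne partner, C7-C8 drops from a triple to a double bond. Every atom of both molecules ends up in the product, and each hydrogen stays on its carbon.

What is new in `C[c:7]1[cH:8][c:2](=[O:10])[cH:3][c:9](OC(C)C)[o:4]1` is a six-membered ring with O4 as its ring oxygen, carrying the isopropoxy group on C9, the methyl group on C7 and the carbonyl oxygen O10 on C2.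

In this class two molecules meet at the saddle point; level, geometries and harmonic frequencies: B3LYP-D3(BJ)/def2-SVP, gas phase; both barriers count from the separated molecules. Added here is the change in zero-point energy, the energy that a molecule's vibrations keep even at absolute zero. In electronic energy 14.8 kcal/mol, with zero-point energy 15.7 kcal/mol: this reaction's correction comes to +0.9 kcal/mol. 239 reactions of the class are counted: their median correction is +1.0 kcal/mol, and four of five run from +0.7 kcal/mol to +1.3 kcal/mol. What to try on a further reaction of the class: add 1.0 kcal/mol, allow a margin of 0.3 kcal/mol; at least four cases in five stayed inside that. 14.8 kcal/mol plus 1.0 kcal/mol makes 15.8 kcal/mol; computed: 15.7 kcal/mol; the gap, 0.1 kcal/mol, lies inside the margin.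

How often such an estimate holds was counted on some computed cases of the class; for further cases it may hold less often.

With the geometries unchanged, a better level, ωB97M-V/def2-TZVP, gives this step an electronic barrier of 22.6 kcal/mol.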